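In `CC(C)/[C:5](C)=[N:1]\[C:9](=O)[NH:7]C>>CC(C)[C:5](C)([N:1]=[C:9]=O)[NH:7]C` the bond to be made is N7-C5 and the bond to be broken is N7-C9. What changes in this step is this: a carbon-nitrogen bond forms, a carbon-nitrogen bond breaks, a carbon-nitrogen single bond becomes a double bond and a carbon-nitrogen double bond becomes a single bond; the class of this step holds steps that start from one molecule, taken from a public data set and computed anew, that share one pattern of such changes with it. Of a structure only the changing bonds, and which of them have an atom in common, decide on membership; 10 non-hydrogen atoms is the largest member's size. The reactant, `C[NH:7][C:9](=O)/[N:1]=[C:5](/C)C(C)C`, is a single open-chain molecule, a carbamoyl imine. C9 is its carbonyl carbon and has three neighbours: the oxygen, N7 and N1. N7 carries a methyl group and one hydrogen besides C9. N1 has two neighbours, C9 through a single bond and C5 through a double bond. C5, the imine carbon, bears a methyl group and an isopropyl group besides N1. The chain of reacting atoms runs N7, C9, N1, C5, and its two end atoms, N7 and C5, are not bonded to each other in the reactant. N7-C9 breaks and the new bond N7-C5 forms. In the same step, C5-N1 drops to a single bond and C9-N1 rises to a double bond. At the saddle point the reacting atoms N7, C9, N1 and C5 form a ring of four atoms. New in the product, `C[NH:7][C:5](C)([N:1]=[C:9]=O)C(C)C`, is the isocyanate group, in which C9 bears only N1 and the oxygen, each through a double bond, and N1 bears C9 and C5. C5 is now a saturated carbon with four different substituents: the methylamino group through N7, the isocyanate group through N1, the methyl group and the isopropyl group. Gas phase, electronic energies, barriers from the minimum at the reactant end of the path; the geometries come from B3LYP-D3(BJ)/def2-SVP. The barrier of this step: 43.7 kcal/mol at B3LYP-D3(BJ)/def2-SVP; 43.0 kcal/mol at ωB97M-V/def2-TZVP; the move, -0.7 kcal/mol. That move has a median of -1.3 kcal/mol in its class (116 steps computed alike) and runs from -3.4 kcal/mol to +0.4 kcal/mol in eight of ten: this step lies inside that span. A median move of -1.3 kcal/mol against an allowance of 2.1 kcal/mol: on a next step of this class computed alike the median settles little; the barrier at B3LYP-D3(BJ)/def2-SVP with the median added came within that allowance of the barrier at ωB97M-V/def2-TZVP in eight of ten or more of these steps. This step's own two misses: 0.7 kcal/mol with nothing added, 0.6 kcal/mol with the median added (42.4 kcal/mol against 43.0 kcal/mol); the second is within the allowance. This step belongs to the 116 steps counted.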